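Look at the whole molecule first: `CC(C)CN(c1ccc(CC)cc1)S(c1cc2C(=O)C[C@@H:8]([C:6]3([CH2:4][CH2:3][O:5][CH2:1][CH2:2]3)[CH3:7])Oc2cc1)(=O)=O`. Start at the ethyl group and walk inward. It sits on a benzene ring, and across that ring stands a nitrogen. The nitrogen also holds an isobutyl group and a sulfonyl group, and the sulfur leads you to a second benzene ring. That ring is fused to a six-membered ring carrying a ketone, a methylene and a ring oxygen. The carbon beside that oxygen is C8, and a single bond takes you from it to C6. Now you have arrived. C6 carries the methyl carbon C7 and belongs to a saturated six-membered ring, closed by C2, C1, O5, C3 and C4. What moves here? What happens here is a tetrahydropyran ring passing out of its chair. Which atoms hang on that ring? C6 alone bears substituents, C8 and C7, while C1 and C3 flank O5. The energies and coordinates rest on a neural network potential, OrbMol v2. How do C8 and C7 stand at the outset? C8 on C6 is axial and C7 on C6 is equatorial in the starting chair. The path starts from this chair, which need not be the lower one. And where does the ring go? The two minima are a chair and a twist-boat. The total pucker of the ring moves from 0.55 Å through 0.58 Å at the top to 0.76 Å. What does the step cost you? Barriers start from the starting form, as gas-phase electronic energy, save where noted. The climb takes an 8.2 kcal/mol barrier in electronic energy and a barrier of 7.9 kcal/mol in free energy at 298 K, low modes after Grimme. The path was followed from a single initial conformer. And where does the step end? Counted from the start, the final form is 3.7 kcal/mol higher in electronic energy. The free energy of the step at 298 K comes to 3.7 kcal/mol. The potential was built to copy ωB97M-V/def2-TZVPD. From the twist-boat, the top lies 4.5 kcal/mol in electronic energy for the reverse step away. Other ways out of this chair, and the other chair, were not computed.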